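`CC(C)(C)[C+]([CH:3]=[CH2:4])[CH:9]=[CH2:5]>>CC(C)(C)C1=[CH:9][CH2:5][CH2:4][CH+:3]1`

`Fc1c(F)c(F)c([C+]([CH:3]=[CH2:4])[CH:9]=[CH2:5])c(F)c1F>>Fc1c(F)c(F)c(C2=[CH:9][CH2:5][CH2:4][CH+:3]2)c(F)c1F`

The pair shown is made of two reactions of a single class: from left to right as drawn, a 4 pi electrocyclic ring closure of a pentadienyl cation each time.

Where the tert-butyl member has a tert-butyl group, the pentafluorophenyl member has a pentafluorophenyl group, a benzene ring with five fluorine atoms, bonded through its one ring carbon that bears no fluorine. On the left-hand side of each reaction stands an open cation: a central carbon with the formal positive charge, bonded to the group and to two arms. One arm consists of C3 and its methylene end C4, the other of C9 and its methylene end C5, and each arm is drawn with a double bond. On the right-hand side of each reaction stands a cation with a ring of five carbon atoms. The drawing is the same for the two members from here on. C4-C5 forms, joining the two methylene ends. C4-C3 drops to a single bond, and C9-C5 drops to a single bond. The central carbon, singly bonded to C9 on the left-hand side, is doubly bonded to it on the right-hand side, and the formal positive charge stands on C3. No connection between atoms is gone. The group sits on the central carbon on each side: on an atom whose drawn bond to C9 changes, next to C3 and C9, and one atom away from C4 and C5.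

Both reaction energies are defined alike: the difference between the reactant and the product, each at its lowest located minimum, with the left-hand side subtracted; the structures of reactants and products were optimised once, at B3LYP-D3(BJ)/def2-SVP, and both levels use them; which member has the lower, that is the more negative, reaction energy is said only for differences above 1.0 kcal/mol; what is compared throughout is the electronic reaction energy in the gas phase.

The reaction energies at B3LYP/def2-SVP are -20.4 kcal/mol (the tert-butyl member) and -15.8 kcal/mol (the pentafluorophenyl member); the two differ by 4.6 kcal/mol, with the tert-butyl member the lower.

At B3LYP-D3(BJ)/def2-SVP, -19.5 kcal/mol is computed as the reaction energy of the tert-butyl member, -15.1 kcal/mol as that of the pentafluorophenyl member; the two differ by 4.4 kcal/mol, with the tert-butyl member the lower.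

The difference, the pentafluorophenyl member's reaction energy less the tert-butyl member's, is itself a reaction energy: that of a formal exchange, the pentafluorophenyl member's reaction run forwards and the tert-butyl member's run backwards.

Between B3LYP/def2-SVP and B3LYP-D3(BJ)/def2-SVP the shifts in reaction energy are +0.9 kcal/mol for the tert-butyl member, +0.7 kcal/mol for the pentafluorophenyl member; the difference was +4.6 kcal/mol and becomes +4.4 kcal/mol: a change of 0.2 kcal/mol.

For 44 pairs from 31 reactions of the class, signs aside, the median is 0.7 kcal/mol for a reaction energy's shift and 0.4 kcal/mol for a difference's change, and 0.8 kcal/mol bounds the change in eight pairs out of ten; a lower member is named at B3LYP/def2-SVP in 42 pairs; at B3LYP-D3(BJ)/def2-SVP that member stays lower in 42, gives way in none, and the call is too close in none; this pair is part of that count.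

If the pair is a new one of this class, take the difference at B3LYP-D3(BJ)/def2-SVP to be its value at B3LYP/def2-SVP: within 0.8 kcal/mol of that value eight times out of ten; the ranking is kept in 42 of 42 ranked pairs; for a single reaction energy the median shift is 0.7 kcal/mol, above the difference's 0.4 kcal/mol yet under two times that; whether either level is right in itself, these counts do not say.

This pair's own difference changes by 0.2 kcal/mol between the two settings, within the rule's 0.8 kcal/mol; the ranking is the same both times: the tert-butyl member lies lower at B3LYP/def2-SVP and at B3LYP-D3(BJ)/def2-SVP.

How often such an estimate holds was counted on some computed cases of the class; for further cases it may hold less often.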